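Let us start with the board: `C[C:8](=O)[O:3]/[C:6](C)=[N:1]/c1ccoc1>>C[C:8](=O)[N:1](c1ccoc1)[C:6](C)=[O:3]`. As drawn, from left to right, this step is a Mumm rearrangement.

The forecaster thought straight away of N1: its lone pair should reach over to C8, the carbonyl carbon of the acetyl group. Before we follow that thought, let us read what the drawing gives us. On the left, O3 joins C8 to C6, C6 carries a double bond to N1, and N1 carries the furan ring. On the right, N1 holds C8, C6 and the ring, and C6 has a double bond to O3. So N1-C8 forms and O3-C8 breaks in the same step, while C6-O3 rises to a double bond and C6-N1 drops to a single bond. The methyl groups stay on C6 and C8, and the furan ring stays on N1. We keep those four bonds in view.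

Now back to the forecaster's line of thought. The forecaster pictured N1, C6, O3 and C8 in one cyclic arrangement at the saddle point. It reasoned that nitrogen would have to approach C8 from a geometry far from ideal, and it expected that to push the barrier up. The forecaster argued that the pull toward a product with two acyl groups on nitrogen should bring the barrier down somewhat. It assumed that the methyl groups would neither hinder nor help much. The forecaster thought the furan ring would tie up part of the nitrogen lone pair, and it expected the forming bond to stay fairly long for that reason. It judged that the breaking bond should be stretched well beyond its ester value. The forecaster guessed one figure for the barrier and one length for each of the two bonds. The forecaster concluded that the saddle point would sit centrally on the path.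

Now we turn to the calculation and take it one item at a time, beginning with the saddle point itself. The optimised structure carries a single imaginary frequency of 336i cm-1. We look next at the motion in that mode. N1-C8 makes up 38% of the stretching of the two forming and breaking bonds in the imaginary mode, and O3-C8 makes up 62% of the stretching of the two forming and breaking bonds in the imaginary mode.

Let us write the lengths on the board. For the new bond we put down N1-C8 measuring 1.43 Å at the product end of the path and N1-C8 measuring 1.91 Å at the transition state. The forecast of 1.90 Å for N1-C8 is 0.01 Å shorter than the calculated value and counts as a hit. The bond that breaks has O3-C8 measuring 1.39 Å at the reactant end of the path and O3-C8 measuring 1.78 Å at the transition state. The forecast of 1.80 Å for O3-C8 is 0.02 Å longer than the calculated value and counts as a hit.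

We move from lengths to electrons, and a word on terms comes with that: bond orders are Wiberg bond orders in the IAO basis and charges are IAO charges, at B3LYP-D3(BJ)/def2-SVP. For O3 we set a charge of -0.32 e on O3 at the reactant end of the path beside a charge of -0.43 e on O3 at the transition state. For N1 the pair is a charge of -0.32 e on N1 at the reactant end of the path and a charge of -0.28 e on N1 at the transition state. For C8 we have a charge of 0.53 e on C8 at the reactant end of the path and a charge of 0.50 e on C8 at the transition state.

The two bonds around C8 come to N1-C8 with a bond order of 0.41 and O3-C8 with a bond order of 0.46. The other pair of the four stands at C6-O3 with a bond order of 1.33 and C6-N1 with a bond order of 1.49. How far has each of the two main bonds come? N1-C8 has made 39% of its change in bond order, and O3-C8 has made 53% of its change in bond order. The two forming and breaking bonds have made 46% of their change in bond order on average. The blind forecast that the transition state would be central holds: the saddle point is central.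

That leaves the energy, and we fix our terms for it as well: barriers are counted from the minimum at the reactant end of the path; unless something else is named they are given in electronic energy, in the gas phase, at ωB97M-V/def2-TZVP//B3LYP-D3(BJ)/def2-SVP. Over the whole step the calculation gives a reaction energy of -15.0 kcal/mol in electronic energy between the minima at the two ends of the path at ωB97M-V/def2-TZVP//B3LYP-D3(BJ)/def2-SVP in the gas phase. The climb comes out as a barrier in electronic energy above the minimum at the reactant end of the path at ωB97M-V/def2-TZVP//B3LYP-D3(BJ)/def2-SVP in the gas phase that comes to 17.9 kcal/mol. The blind forecast of 31.0 kcal/mol for the barrier in electronic energy above the minimum at the reactant end of the path at ωB97M-V/def2-TZVP//B3LYP-D3(BJ)/def2-SVP in the gas phase lies 13.1 kcal/mol over the calculated value.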